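What sits on the reacting atoms as drawn? In `C[NH:2][CH:7]=O.N/[CH:3]=[CH:1]\O>>C[NH:2][CH:1](O)[CH:3](N)[CH:7]=O`, N2 carries a methyl group and a hydrogen, C7 carries a hydrogen and a doubly bonded oxygen, C3 carries an amino group and a hydrogen, and C1 carries a hydroxyl group and a hydrogen. A carbon-carbon bond forms, a carbon-nitrogen bond forms, a carbon-nitrogen bond breaks and a carbon-carbon double bond becomes a single bond: this pattern the step shares with the other members of its class, steps that start from two molecules, all from a public data set, all recomputed alike. The class takes in which changing bonds share an atom and leaves out all else in a structure; in size the members go up to 10 non-hydrogen atoms.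

What are the two molecules? The first, `C[NH:2][CH:7]=O`, is a formamide with its methyl group on nitrogen, and N2-C7 is its amide bond. The second, `N/[CH:3]=[CH:1]\O`, is an alkene of two carbons, and C1-C3 is its double bond.

Where do the two ends of the amide bond go? The N2-C7 bond breaks, and each end finds a carbon of the alkene: the new bond C7-C3 forms, and the new bond N2-C1 forms. The C1-C3 bond drops to a single bond.

Which atoms take part at the saddle point? There N2, C7, C3 and C1 form a ring of four atoms.

What is new in the product? The structure `C[NH:2][CH:1](O)[CH:3](N)[CH:7]=O` is an open chain with C3 standing between C1 and C7. C1 now bears the methylamino group beside its hydroxyl group, and C3 bears the formyl group beside its amino group.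

Gas phase, electronic energies, barriers from the separated molecules; the geometries come from B3LYP-D3(BJ)/def2-SVP.

This step's barrier is 41.7 kcal/mol at B3LYP-D3(BJ)/def2-SVP and 45.3 kcal/mol at ωB97M-V/def2-TZVP: it moves by +3.6 kcal/mol. In its class, 217 steps computed alike, the same change comes to +3.7 kcal/mol in the median and to between +2.1 kcal/mol and +5.5 kcal/mol in eight of ten: this step lies inside that span. With the median of the class added, the barrier at B3LYP-D3(BJ)/def2-SVP met the one at ωB97M-V/def2-TZVP within 1.8 kcal/mol in eight of ten or more of the counted steps; the same sum and allowance serve for a next step computed alike. Taken as it is, this step's barrier at B3LYP-D3(BJ)/def2-SVP misses the one at ωB97M-V/def2-TZVP by 3.6 kcal/mol; adding the median gives 45.4 kcal/mol and leaves 0.1 kcal/mol: within the allowance. The 217 steps counted include this step.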